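On the left of `c1cc(/[CH:7]=[CH:8]/[CH2:4][B:6]2OCCO2)ccn1>>c1cc([C@@H:7]([CH:8]=[CH2:4])[B:6]2OCCO2)ccn1` stands one molecule: a pyridine ring sits on C7 through the ring carbon opposite the nitrogen, and a boron-bearing ring sits on C4. As drawn, from left to right, this step is a 1,3-borotropic shift of an allylboron compound.

How are the reacting atoms joined in the reactant? C7 and C8 share a double bond, and each of them bears one hydrogen. C8 is joined by a single bond to C4, a methylene carbon with two hydrogens, and C4 carries B6. The pyridine ring on C7 and the carbon C4 on C8 stand trans across that double bond, as the drawing has it.

What surrounds the boron? B6 has three bonds: one to C4 and one to each of two oxygen atoms. Two methylene carbons bridge those oxygens. The ring made in this way has five members. The pyridine ring has six members, one of them nitrogen, and carries no further group.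

Which bonds change? B6-C7 forms, a new bond between boron and the carbon that bears the pyridine ring. B6-C4 breaks. C4-C8 rises to a double bond, and C8-C7 drops to a single bond.

What is new in the product? C7 now bears four different groups: a hydrogen, the pyridine ring, B6 and a vinyl group made up of C8 and C4. The right side of the arrow draws one configuration at this new stereocentre. C4 is the terminal methylene of the vinyl group, and B6 has three bonds again, two of them to the ring oxygens.

What stays as it was? Each of C7, C8 and C4 has the same number of hydrogens on both sides of the arrow, and both rings are drawn unchanged.

B3LYP-D3(BJ)/def2-SVP for energies, geometries and harmonic frequencies alike, an ideal gas at 298.15 K and 1 atm; in this class one molecule passes through the saddle point, and barriers count from the reactant at its lowest located minimum. Added here are the changes in zero-point energy and thermal enthalpy and the entropy term, which is minus the temperature times the change in entropy. This reaction's barrier: 41.7 kcal/mol in electronic energy, 43.8 kcal/mol in free energy; the correction is +2.1 kcal/mol. The entropy term alone comes to +3.8 kcal/mol: a single molecule keeps its translation and nearly all its rotation on the way to the saddle point. In the 131 reactions counted for this class the median correction is +2.8 kcal/mol, four in five from +1.4 kcal/mol to +4.1 kcal/mol; here it lies inside that range. For a further reaction of the class: its electronic barrier plus 2.8 kcal/mol, margin 1.4 kcal/mol: enough in at least four of five counted reactions. Here: 44.5 kcal/mol by the sum, 43.8 kcal/mol by the calculation: 0.7 kcal/mol apart, inside the margin.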